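Exam question: for the step `C[N+:4](=[CH2:2])[CH-:3][C:1](C#N)=[C:9](C)[CH3:6]>>C[N:4]([CH3:2])/[CH:3]=[C:1](/C#N)[C:9](C)=[CH2:6]`, which bonds have to change, what does the transition state look like, and how high is the barrier?

H6-C2 has to form and H6-C6 has to break. In the reactant, H6 is bonded to C6, a methyl carbon on C9, and C9 carries a second methyl group. C2 is a methylene carbon, double-bonded to N4, which has a formal positive charge and also bears a methyl group. N4 is bonded to C3, which has a formal negative charge. C3 is bonded to C1, and C1 bears the cyano group and is double-bonded to C9. As drawn, from left to right, this step is a [1,6] shift of hydrogen from a methyl group, cis to the dipole on the far carbon of the vinyl group, to the methylene end of a vinyl azomethine ylide, giving an N-methyl-1-aminodiene.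

The hydrogen is not the only thing that has to move. As drawn, N4-C2 drops to a single bond and C1-C3 rises to a double bond. C9-C1 drops to a single bond and C6-C9 rises to a double bond. The product has no formal charges, and its N4 bears two methyl groups. Three questions are open. What does the saddle point look like around the moving hydrogen? Do the changes run in one stage, or through an intermediate? Does H6 carry a change of charge with it on the way across?

The charges are IAO charges and the bond orders are of Wiberg's kind, in the IAO basis, at B3LYP-D3(BJ)/def2-SVP. The saddle point has a single imaginary frequency of 884i cm-1, and its geometry shows lengths of 1.53 Å for H6-C2 and 1.27 Å for H6-C6 at the transition state. The two ends of the path have an H6-C6 distance of 1.12 Å at the reactant end of the path and an H6-C2 distance of 1.10 Å at the product end of the path. How far has each of these two bonds come? H6-C2 has made 33% of its change in bond order at the transition state, and H6-C6 has made 35% of its change in bond order. At the transition state, H6-C6 and H6-C2 are about equally far along, with a synchronicity of 0.98 at the transition state. Along the carbon chain, the saddle point has a bond order of 1.30 for C1-C3 at the transition state, a bond order of 1.37 for C9-C1 and a bond order of 1.28 for C6-C9. At the nitrogen end stands a bond order of 1.23 for N4-C2.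

Where does this point lie on the path? This is an early transition state, and along the path the bonds change in one stage. As for the migrating atom, H6 has a charge of 0.14 e on H6 at the reactant end of the path and a charge of 0.14 e on H6 at the transition state. The carbon it leaves has a charge of -0.39 e on C6 at the reactant end of the path and a charge of -0.38 e on C6 at the transition state. The carbon receiving it has a charge of -0.33 e on C2 at the reactant end of the path and a charge of -0.31 e on C2 at the transition state.

That leaves the energy: how high is the climb, and where does the step end? Unless something else is named, an energy here is a free energy (low modes after Grimme, 1 M) at ωB97M-V/def2-TZVP on geometries from B3LYP-D3(BJ)/def2-SVP in the gas phase and a barrier is counted from the minimum at the reactant end of the path. The calculation finds a barrier that comes to 5.3 kcal/mol in free energy (low modes after Grimme, 1 M) above the minimum at the reactant end of the path at ωB97M-V/def2-TZVP//B3LYP-D3(BJ)/def2-SVP in the gas phase. The step closes with a reaction energy of -26.2 kcal/mol in free energy (low modes after Grimme, 1 M) between the minima at the two ends of the path at ωB97M-V/def2-TZVP//B3LYP-D3(BJ)/def2-SVP in the gas phase.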